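`[N-:1]=[N+:6]=[O:9].C/[CH:5]=[CH:4]\CC#N>>C[C@H:5]1[O:9][N:6]=[N:1][C@H:4]1CC#N`

`[N-:1]=[N+:6]=[O:9].CC(C)/[CH:4]=[CH:5]\C>>CC(C)[C@@H:4]1[N:1]=[N:6][O:9][C@@H:5]1C`

One class holds both reactions shown: taken from left to right as drawn, either one is a 1,3-dipolar cycloaddition of nitrous oxide to an alkene.

One change separates the two structures: the cyanomethyl member carries a cyanomethyl group on C4 where the isopropyl member carries an isopropyl group. The left-hand side of each reaction holds two molecules: nitrous oxide, the chain N1-N6-O9, and an open-chain alkene with its double bond between C5 and C4 and a methyl group on C5. The right-hand side holds one molecule, a five-membered ring of C5, O9, N6, N1 and C4. Two bonds form: O9-C5 and N1-C4. O9-N6 drops to a single bond, and C5-C4 drops to a single bond; every pair of atoms bonded on the left-hand side is still bonded on the right-hand side. The changed group sits directly on C4 on both sides: on an alkene carbon on the left-hand side, on the ring carbon bonded to N1 on the right-hand side. In the cyanomethyl member a methylene carbon is the atom attached to C4, with the cyano group on that carbon; in the isopropyl member the attached atom is a carbon bearing two methyl groups.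

Both reaction energies are defined alike: the difference between the separate, relaxed molecules of the two sides, with the left-hand side subtracted; two reaction energies within 1.0 kcal/mol of each other are too close to call; otherwise the more negative one is named as the lower; the same structures, those optimised at B3LYP-D3(BJ)/def2-SVP, are used at both levels; the reaction energies compared are electronic ones, for the gas phase.

For the reaction energy at M06-2X/def2-TZVP the calculation returns -11.4 kcal/mol for the cyanomethyl member and -12.5 kcal/mol for the isopropyl member; the isopropyl member's reaction energy is the lower of the two, by 1.1 kcal/mol.

At ωB97M-V/def2-TZVP the reaction energy of the cyanomethyl member is -13.3 kcal/mol and that of the isopropyl member -14.3 kcal/mol: a difference of 1.0 kcal/mol, too close to call.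

The difference, the isopropyl member's reaction energy less the cyanomethyl member's, is what a formal exchange would cost or give: the isopropyl member's reaction forwards together with the cyanomethyl member's backwards.

As the level changes, the cyanomethyl member's reaction energy shifts by -1.9 kcal/mol, the isopropyl member's by -1.8 kcal/mol; the difference reads -1.1 kcal/mol at M06-2X/def2-TZVP and -1.0 kcal/mol at ωB97M-V/def2-TZVP and so changes by 0.1 kcal/mol.

From 216 reactions of this class 245 pairs were formed and counted: signs aside, the median is 2.2 kcal/mol for a reaction energy's shift and 0.2 kcal/mol for a difference's change, and 0.5 kcal/mol bounds the change in eight pairs out of ten; of 173 pairs with a lower member at M06-2X/def2-TZVP, that member is still the lower at ωB97M-V/def2-TZVP in 167, the other one in none, and the call is too close in 6; this pair is one of the pairs counted for the class.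

Given a further pair from this class, estimate the difference at ωB97M-V/def2-TZVP by the one at M06-2X/def2-TZVP; eight times out of ten the two lie within 0.5 kcal/mol; the ranking is kept in 167 of 173 ranked pairs; one reaction energy alone shifts by 2.2 kcal/mol in the median, at least double the 0.2 kcal/mol of a difference; agreement between the two settings is counted; the accuracy of either level is a separate matter.

Held against that rule, this pair's difference changes by 0.1 kcal/mol, within the rule's 0.5 kcal/mol; and a ranking is possible at M06-2X/def2-TZVP (the isopropyl member lower) but not at ωB97M-V/def2-TZVP.

How often such an estimate holds was counted on some computed cases of the class; for further cases it may hold less often.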